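The groups at the reacting atoms of `C/[N+:6]([O-:8])=[CH:4]/c1ccccc1F.N#C[C:3]#[C:1]C#N>>C[N:6]1[O:8][C:1](C#N)=[C:3](C#N)[C@H:4]1c1ccccc1F` can be read straight off the structures. The step drawn here, read from left to right, is a 1,3-dipolar cycloaddition of a nitrone to an alkyne.

The nitrone has its reacting atoms in the chain C4, N6, O8. C4 is the carbon of the carbon-nitrogen double bond. It bears one hydrogen and a phenyl ring, and that ring has a fluorine on the ring carbon adjacent to the point of attachment. N6 bears a methyl group and carries the positive formal charge. O8 is joined to N6, carries the negative formal charge and bears no further group. The alkyne has C1 and C3 joined by a triple bond, and each of these two carbons bears a cyano group and no hydrogen. The alkyne is symmetrical as drawn, and its two carbons differ only by the labels, which record the atom of the nitrone that each one meets.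

Two bonds form. C4-C3 joins the carbon terminus of the nitrone to one alkyne carbon, and O8-C1 joins the oxygen terminus to the other. No bond breaks as drawn. C4-N6 drops to a single bond, and C3-C1 drops to a double bond. N6-O8 is drawn single on both sides.

The product is a single molecule with a five-membered ring made of N6, O8, C1, C3 and C4. The ring contains one double bond, between C1 and C3, and the formal charges of the nitrone are gone. C1 is bonded to O8 and keeps its cyano group, and C3 is bonded to C4 and keeps its cyano group. C4 still bears the hydrogen and the fluorophenyl group, and it is now a stereocentre, drawn with one defined configuration. N6 keeps its methyl group and now has three single bonds, to the methyl carbon, to O8 and to C4.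

At the saddle point the reacting atoms C1, C3, C4, N6 and O8 form a ring of five atoms.

Energies are electronic, at B3LYP-D3(BJ)/def2-SVP in the gas phase, counted from the complex of the two partners; how far a bond has come means the share made of its change in Wiberg bond order between the path's two ends. 13.4 kcal/mol up to the saddle point, -32.2 kcal/mol from end to end of the path. At the saddle point C4-C3 measures 2.29 Å (bond order 0.28) and O8-C1 measures 1.90 Å (bond order 0.42). The 258 steps of its class, computed alike, have a median of 31% for how far the two forming bonds have come at the saddle point, and eight of ten lie between 28% and 33%; here it is 33% on the mean: this step lies at the upper edge of that span, within a point of its end. Cut in two at their median reaction energy, -43.2 kcal/mol, these steps part so: the more downhill half has its saddle points at a median of 29%, the other half at 32%: in this class the bonds have come less far at the saddle points of the more downhill steps; this step is of the less downhill half. Over 167 classes computed alike the classes' saddle points lie at a median of 26% in the most downhill third of the classes, by their median reaction energies (-107.9 kcal/mol to -35.0 kcal/mol), of 39% in the middle third and of 51% in the third at the uphill end (-7.8 kcal/mol to +38.4 kcal/mol); this step's class, at -43.2 kcal/mol, stands in the first third; for related steps textbooks know this direction, the more downhill the earlier the saddle point, as the Hammond postulate. Eight of ten or more of the steps of this step's class keep within 3 points of its median; allow for as much on a next step of the class; less far the more downhill that next step is.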